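`O=C(C(F)(F)F)[C:4]#[N+:2][S-:1].CO[C@@H](C)[CH:8]=[O:7]`

A carbonyl group bearing a trifluoromethyl group sits on C4, and the carbon next to C8 carries a methoxy group and a methyl group, with its configuration drawn. The reaction as drawn is `O=C(C(F)(F)F)[C:4]#[N+:2][S-:1].CO[C@@H](C)[CH:8]=[O:7]>>CO[C@@H](C)[C@H:8]1[C:4](C(=O)C(F)(F)F)=[N:2][S:1][O:7]1`. As drawn, from left to right, this step is a 1,3-dipolar cycloaddition of a nitrile sulfide to a carbonyl group. This way round is one of two ways in which these two partners could add; calculation alone does not settle which way such partners take in an experiment. Two molecules stand on the left. The nitrile sulfide is an open chain in which C4 is triply bonded to N2; N2 has a formal positive charge and is bonded to S1, the end of the chain, which has a formal negative charge. The second molecule is an aldehyde, with C8 as its carbonyl carbon and O7 as its carbonyl oxygen. One molecule stands on the right: a five-membered ring that runs through C4, N2, S1, O7 and C8, with no formal charges. Two bonds are new on the product side: C4-C8 joins the carbon of the nitrile sulfide to the aldehyde carbon, and S1-O7 joins its sulfur to the aldehyde oxygen. No bond is gone altogether. The C8-O7 double bond drops to a single bond, and C4-N2, triple on the left, is drawn double on the right. On the product side C8 is a new stereocentre with a definite drawn configuration, directly bonded to the stereocentre that carries the methoxy group. In this class two molecules become one; a single level serves throughout, B3LYP-D3(BJ)/def2-SVP in the gas phase, for geometries and harmonic frequencies too; a reaction energy here is the product side's energy less the reactant side's, taken between the separate, relaxed molecules of the two sides; free energies are for ideal gases at 298.15 K, each species at 1 atm. This step has an electronic reaction energy of -23.6 kcal/mol; in free energy it stands at -5.5 kcal/mol: a correction of +18.1 kcal/mol. By itself the entropy term is +15.6 kcal/mol: of two molecules' translation and rotation only one molecule's is left in the product; zero-point energy and thermal enthalpy make up the other +2.5 kcal/mol of the correction. Across all classes, over 22,021 computed steps in which two molecules become one (none larger than 28 non-hydrogen atoms), the middle one of the corrections is +18.1 kcal/mol; four in five stay between +16.1 kcal/mol and +19.7 kcal/mol; a step of an unknown class can go by this: add 18.1 kcal/mol to its electronic reaction energy, give or take 2.0 kcal/mol. That count is mostly of cycloadditions, though, and a whole class of any kind can lie outside its margin, often at about 15 kcal/mol. For the 63 steps counted in this class alone the correction has a median of +17.1 kcal/mol and spans +15.7 kcal/mol to +18.1 kcal/mol in four cases of five; the step told here stands at the upper end of that range. With the class known, add 17.1 kcal/mol to a further step's electronic reaction energy to get the one in free energy, with a margin of 1.4 kcal/mol, that range's farthest reach from its median; what the margin covers is the correction's spread, not the error of a reaction energy. For this step the coarser estimate, -5.5 kcal/mol, meets the computed value to the tenth. By the class's median, -23.6 kcal/mol plus 17.1 kcal/mol, the estimate for this step is -6.5 kcal/mol: a gap of 1.0 kcal/mol to the computed -5.5 kcal/mol, inside the class's margin of 1.4 kcal/mol; on this step the rule by the count of molecules is the closer of the two. This step's electronic reaction energy is better taken from ωB97M-V/def2-TZVP, which on the same geometries gives -36.3 kcal/mol.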